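How high is the barrier for this cobalt step? That is what I want from these notes, and the drawing comes first: `[CoH:6]<-1(<-[C-]#[O+])(<-[C-:5]#[O+])(<-[P:2](C)(C)C)<-[CH2:1]=[CH:4]1CNC(N1[C@H](c2occc2)CC(c2occc2)=N1)=S>>[Co:6](<-[C-]#[O+])(<-[P:2](C)(C)C)(<-[C-:5]#[O+])[C@H:4](CNC(N1N=C(C[C@H]1c1ccco1)c1occc1)=S)[CH3:1]`. Begin at the metal: Co6 is bonded to H6 and holds the alkene C1-C4 side-on. In the starting complex Co6 bears trimethylphosphine and two carbon monoxide ligands. C4 carries a methylene group that leads to a thiourea, and the far nitrogen of that thiourea sits in a dihydropyrazole ring with furyl groups on it. Neither the sulfur nor the furan oxygens are bonded to Co6, and this whole tail comes through the drawing unchanged. The atoms that move are all at the metal end. The drawing shows an insertion of an alkene into a cobalt-hydrogen bond that gives the branched alkyl. In the end structure, C4 is bonded to Co6, C1 and H6 belong to a methyl group on C4, and C4 has become a stereocentre. C1-H6 forms while Co6-H6 and Co6-C1 turn into an agostic contact. A neural network potential named OrbMol v2 yielded both energies and geometries; OrbMol v2 aims to copy ωB97M-V/def2-TZVPD, and a small network taught at this level on similar steps corrected energies and geometries alike.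

Several things stay open in the drawing, and I want them settled before any length. Which spin state applies? The complex was computed as a singlet throughout. How many arrangements of the ligands went into the calculation? One arrangement of the ligands was computed. Did any other part of the molecule get a try? No other reactive group of the molecule was tested. Where does P2 stand on the metal? At the start P2 stands beside H6 on Co6, and at the end it still stands beside H6. How does the alkene lie on Co6? At the start the alkene lies across the line from Co6 to H6, and at the transition state it is still partly turned. What does the end structure hide? The drawing leaves it out, but at the end H6 and C1 are still held by Co6, an agostic contact.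

Now the shape along the step, beginning with the bond being made. C1-H6 is 1.64 Å at the top and 1.16 Å at the finish. Next come the contacts that H6 and C1 keep with the metal. Co6-H6 passes from 1.47 Å at the outset to 1.48 Å at the top and to 1.77 Å at the finish. Co6-C1 moves from 2.05 Å at the outset to 2.08 Å at the top and to 2.21 Å at the finish. Then the alkene carbons themselves. At the top C4-C1 reads 1.41 Å; it is 1.40 Å at the outset and 1.50 Å at the finish. The other contacts on the metal come last, through C4 and the carbonyl carbon C5. Co6-C4 runs from 2.03 Å at the top to 1.95 Å at the finish. Co6-C5 goes from 1.80 Å through 1.78 Å at the top to 1.76 Å. The angle C4-Co6-H6 measures 84° at the top.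

Back to the opening question. Gas-phase electronic energy is meant, measured from the starting minimum. This step has a 13.8 kcal/mol barrier. A single initial conformer lies behind the barrier. Then there is a return barrier of 11.7 kcal/mol. The step ends 2.1 kcal/mol above its start. One last note for my own use: electronic energies include no zero-point energy, while a hydrogen moves in this step.

The drawing fixed which carbon ends on cobalt, and the calculation did not choose it.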